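The forecaster looked at `[C:4](=[NH:6])=[CH2:1].[H]/N=[C:8](/C(N)=N\[H])[NH2:2]>>[H]/N=[C:8](/C(N)=N\[H])[CH2:1]/[C:4](=[N:6]/[H])[NH2:2]` and thought of one four-center event. A sceptic asks at once who carries what. Partner A is `[H]/N=[C:8]([NH2:2])/C(N)=N\[H]`, which bears N2 and C8, and partner B is `[CH2:1]=[C:4]=[NH:6]`, which bears C1, C4 and N6. In partner B, C4 stands between C1 and N6, and in partner A, N2 is an amino nitrogen on C8. Read from the drawing, C8-N2 breaks, C1-C8 forms and C4-N2 forms, so N2 leaves C8 for C4 and C8 takes up C1.

The forecaster judged a four-center addition of this sort unfavourable. It reasoned that C4 would be strongly electrophilic, being doubly bonded on both sides. It argued that the lone pair would make N2 a good nucleophile. The attack of N2 on C4 was expected to lead. That attack should push electron density onto C1 and should leave C8 iminium-like. The C4-N2 bond should therefore be only slightly stretched at the transition state. The C1-C8 bond should form late and should still be long there. The C8-N2 bond should be partly broken but still present. The forecaster reasoned that the second amidine group on C8 and the imine nitrogen on C4 would soften the barrier. It assumed that breaking a conjugated carbon-nitrogen sigma bond would still cost much. The forecaster concluded that these three bonds would place the transition state midway and make it central.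

What has to be established first is whether a saddle point exists for this change. The search ends on a structure with a single imaginary frequency of 492i cm-1. The next thing to know is the length of the new carbon-carbon contact. The optimised structure has C1-C8 at 2.11 Å at the transition state; the forecast of 2.10 Å for C1-C8 is 0.01 Å shorter than the calculated value and counts as a hit. How far is N2 from C4 at that point? The same structure has C4-N2 at 1.52 Å. The forecast of 1.65 Å for C4-N2 is 0.13 Å longer than the calculated value and counts as a hit. And the bond that is breaking? The path starts with C8-N2 at 1.40 Å at the reactant end of the path and reaches C8-N2 at 1.65 Å at the transition state.

Lengths leave open what this geometry costs. Unless something else is named, an energy here is an electronic energy at M06-2X/def2-TZVP on geometries from B3LYP-D3(BJ)/def2-SVP in the gas phase, and a barrier is counted from the separated molecules. What must be paid to bring the two partners into shape, and what comes back from their contact? The 37.2 kcal/mol of electronic energy to distort partner A, the 45.6 kcal/mol of electronic energy to distort partner B and the electronic interaction energy of -38.1 kcal/mol between them add up to the barrier of 44.7 kcal/mol in electronic energy above the separated molecules at B3LYP-D3(BJ)/def2-SVP in the gas phase. For the height of the climb, the calculation arrives at a 49.6 kcal/mol barrier in electronic energy above the separated molecules at M06-2X/def2-TZVP//B3LYP-D3(BJ)/def2-SVP in the gas phase; the blind forecast of 42.0 kcal/mol for the barrier in electronic energy above the separated molecules at M06-2X/def2-TZVP//B3LYP-D3(BJ)/def2-SVP in the gas phase lies 7.6 kcal/mol under the calculated value.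

Which pair of frontier orbitals stands closer? The gap from the HOMO of partner A to the LUMO of partner B at B3LYP-D3(BJ)/def2-SVP, 6.3 eV, is larger than the gap from the HOMO of partner B to the LUMO of partner A at B3LYP-D3(BJ)/def2-SVP, 6.0 eV. The remaining questions need a convention: bond orders are Wiberg bond orders in the IAO basis and charges are IAO charges, at B3LYP-D3(BJ)/def2-SVP. Which way does charge go at the saddle point? Partner A has given up 0.18 e of charge at the transition state, and partner B has taken up 0.18 e of charge at the transition state.

How far has each bond come? The saddle point carries C4-N2 with a bond order of 0.85 at the transition state, C1-C8 with a bond order of 0.42 and C8-N2 with a bond order of 0.68. Set against the two ends of the path, C4-N2 has made 71% of its change in bond order, while C1-C8 has made 42% of its change in bond order. C8-N2 has made 39% of its change in bond order. The three forming and breaking bonds have made 51% of their change in bond order on average, and the blind forecast that the transition state would be central holds: this is a central transition state.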